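Which bonds have to be made and broken in `C=[CH:3][C:6](=[C:1]=N)[OH:7]>>[H]/N=[C:1](\[C-:6]=[O+:7]/[H])[CH:3]=C`, and what sits at the atoms that carry them?

C3-C1 has to form and C6-C3 has to break. A carbon-carbon bond forms, a carbon-carbon bond breaks, a carbon-oxygen single bond becomes a double bond and a carbon-carbon double bond becomes a single bond: this pattern the step shares with the other members of its class, steps that start from one molecule, all from a public data set, all recomputed at one level. In the steps of one class the same bonds change and the same ones share an atom; the members have at most 10 non-hydrogen atoms.

The reactant is a ketenimine, an open chain of six non-hydrogen atoms: C6 is double-bonded to C1, and C1 is double-bonded to a nitrogen that bears one hydrogen. C6 carries two further groups, a hydroxy group through O7 and a vinyl group through C3. C3 bears one hydrogen and a double bond to a terminal methylene carbon.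

The vinyl group is bound to C6 in the reactant and to C1 in the product, with C3 as the atom that carries both bonds. At the saddle point C1, C3 and C6 form a three-membered ring, and O7 lies outside it. C6-O7 rises to a double bond and C6-C1 drops to a single bond.

In the product C1 is an imine carbon that bears the vinyl group and C6. C6 now has two bonded partners, C1 and O7, and is drawn with a formal negative charge. O7 bears its hydrogen and is drawn with a formal positive charge.

One level throughout, B3LYP-D3(BJ)/def2-SVP, geometries and harmonic frequencies included; 298.15 K, an ideal gas at 1 atm; in this class one molecule passes through the saddle point; each barrier is taken from the minimum at the reactant end of the path. Zero-point energy, thermal enthalpy and entropy all change on the way up; the first two changes, and minus the temperature times the third, make the electronic barrier a free energy of activation. A correction of -1.0 kcal/mol leads from this step's barrier of 59.6 kcal/mol in electronic energy to 58.6 kcal/mol in free energy. Four in five of 65 counted steps of the class show a correction from -2.2 kcal/mol to -0.6 kcal/mol, median -1.3 kcal/mol; this step's correction lies inside that range. An estimate for a further step of the class: its electronic barrier with 1.3 kcal/mol taken off, give or take 0.9 kcal/mol; at least four counted steps in five bear that out. 59.6 kcal/mol less 1.3 kcal/mol leaves 58.3 kcal/mol; computed: 58.6 kcal/mol; the gap, 0.3 kcal/mol, lies inside the margin.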